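Notes to self on the formyl shift `[H]/[N:7]=[C:2](\N)[CH2:5][CH:1]=O>>N[C:2]([NH:7][CH:1]=O)=[CH2:5]`. What the forecaster could see: the two drawn structures, the list of bonds that change, and the method and medium. What it could not see: any number from the calculation.

Reading the drawing myself. In the reactant `[H]/[N:7]=[C:2](\N)[CH2:5][CH:1]=O` the formyl carbon C1 sits on the methylene carbon C5, which is bonded to C2. C2 carries an amino group and is double-bonded to N7, which bears one hydrogen. In the product `N[C:2]([NH:7][CH:1]=O)=[CH2:5]` the formyl group sits on N7. Between the two pictures N7-C1 forms and C1-C5 breaks. As drawn, C2-C5 rises to a double bond, and N7-C2 drops to a single bond. The reacting atoms C1, C5, C2 and N7 make a ring of four atoms at the transition state.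

Now the forecaster's argument. The forecaster reasoned that a shift of this kind would be very costly for a saturated carbon. It reasoned that an acyl carbon should be a different case, because its carbonyl group offers a low-lying empty orbital for the lone pair on N7 to attack. The forecaster pictured C1 as near-tetrahedral at the saddle point. The amino group on C2 was expected to make N7 more nucleophilic and to stabilise the developing enamine, so the forecaster thought the barrier would come down somewhat. The forecaster judged that the small ring would nevertheless keep the cost up.

On the look of the transition state, the forecaster expected hardly any driving force in either direction, so it reasoned that the saddle point should be central, with both bonds partly made. For the lengths, the forecaster thought the breaking carbon-carbon bond would be clearly stretched from its normal value. The forming nitrogen-carbon bond was expected to be the shorter of the two, because the forecaster thought such a bond is shorter by nature and that the attack would be further on than the cleavage. The forecaster argued that both would be stretched by like amounts relative to their equilibrium lengths.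

Bond orders (Wiberg, IAO basis) and IAO charges are ours, at B3LYP-D3(BJ)/def2-SVP on the geometries of the RGD1 data set. The saddle point and the energies are that set's own: electronic energies at B3LYP-D3/TZVP in the gas phase, each side as the set optimised it. The set assigned the saddle point to this reaction with a trained classifier, and it reports no path followed from it at a DFT level.

Geometry comes before energies in these notes. The optimised saddle point has N7-C1 measuring 1.60 Å at the transition state. For this forming bond, the forecast of 1.72 Å for N7-C1 is 0.12 Å longer than the calculated value and counts as a hit. The breaking bond comes next, with C1-C5 measuring 2.03 Å. The forecast of 1.90 Å for C1-C5 is 0.13 Å shorter than the calculated value and counts as a hit.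

The bond orders describe the same picture: the calculation finds an N7-C1 bond order of 0.73 and a C1-C5 bond order of 0.48. The two bonds that only change order show a C2-C5 bond order of 1.14 and an N7-C2 bond order of 1.40. Expressed as shares: N7-C1 stands at 60% of its change in bond order, and C1-C5 stands at 52% of its change in bond order. As a mean, the two forming and breaking bonds have made 56% of their change in bond order on average. Where that places the saddle point: the blind forecast that the transition state would be central holds: this is a central transition state.

Energies close the notes. Comparing the two sides yields a reaction energy that comes to -3.9 kcal/mol. At this level the reaction is more downhill than the forecaster expected. The back reaction faces a 49.5 kcal/mol reverse barrier above the product. In the forward direction the saddle point stands for a barrier of 45.7 kcal/mol above the reactant. On that number, the blind forecast of 42.0 kcal/mol for the barrier lies 3.7 kcal/mol under the calculated value.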